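A: Start from the drawing, `O[CH:8](O)[CH2:1][C:7]1=[N+:5]([CH2-:6])C1`. There is a three-membered ring made of N5, C7 and an unlabelled methylene carbon. N5 carries the positive formal charge and is drawn with a double bond to C7. Outside the ring, N5 holds the methylene C6, which carries the negative formal charge.

B: And on C7?

A: C7 bears the methylene C1, and C1 is bonded to C8. C8 is a carbon with one hydrogen and two hydroxyl groups.

B: Now the product, `O[CH:8](O)[CH2:6][N:5]1C[C:7]1=[CH2:1]`. The ring atoms are the same three. What has moved?

A: The carbon with the two hydroxyl groups. C8-C1 breaks and C8-C6 forms, so C8 ends on the methylene that hangs on N5. C1 stays on C7 as a terminal methylene, and C7-C1 rises to a double bond while N5-C7 drops to a single bond. N5 and C6 are drawn neutral in the product.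

B: So C8 passes from one end of the chain C1, C7, N5, C6 to the other end. That leaves questions. Where on the path does the transition state lie? How high is it? What do the distances from C8 to its two partners look like on the way?

A: We need conventions for that. For the electronic quantities, charges are IAO charges and bond orders are Wiberg bond orders in the IAO basis. For the energies, unless something else is named, an energy here is an electronic energy at B3LYP-D3(BJ)/def2-SVP in the gas phase, and a barrier is counted from the minimum at the reactant end of the path.

B: Then take a point on the reactant side and look at C8 and its two partners.

A: In the calculation, at 25% of the stretch of the path in which the bonds change the electronic energy at B3LYP-D3(BJ)/def2-SVP in the gas phase is 45.3 kcal/mol above the minimum at the reactant end of the path, with C8-C6 at 2.69 Å (bond order 0.11), C8-C1 at 1.99 Å (0.74).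

B: Now the saddle point. Where is it?

A: The computed path says that the transition state lies at 51% of the stretch of the path in which the bonds change. By another criterion, judged by how far the bond changes have come, the transition state is central.

B: And the two contacts of C8 there?

A: There, at 51% of the stretch of the path in which the bonds change the electronic energy at B3LYP-D3(BJ)/def2-SVP in the gas phase is 56.8 kcal/mol above the minimum at the reactant end of the path, with C8-C6 at 2.43 Å (bond order 0.38), C8-C1 at 2.24 Å (0.41).

B: I also want a marker for each bond on its own.

A: For the old bond, C8-C1 is half changed at 46% of the stretch of the path in which the bonds change. For the new bond, C8-C6 is half changed at 58% of that stretch.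

B: Is there any resting place for C8 between its two partners?

A: On that, the path runs in one stage.

B: State the height as a barrier, then.

A: The geometry level yields a barrier in electronic energy above the minimum at the reactant end of the path at B3LYP-D3(BJ)/def2-SVP in the gas phase that comes to 56.8 kcal/mol. A single-point energy on the same geometries returns a barrier in electronic energy above the minimum at the reactant end of the path at ωB97M-V/def2-TZVP//B3LYP-D3(BJ)/def2-SVP in the gas phase that comes to 58.0 kcal/mol.

B: Finish at the product end. Look once again at C8, at C6 and at the methylene C1 it has left.

A: Close to the end of the stretch, at 98% of the stretch of the path in which the bonds change the electronic energy at B3LYP-D3(BJ)/def2-SVP in the gas phase is 15.5 kcal/mol above the minimum at the reactant end of the path, with C8-C6 at 1.84 Å (bond order 0.87), C8-C1 at 2.59 Å (0.02).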